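A forecaster looking at this case had the drawn structures, the bonds that change, the level of theory, the medium and the question. It had no number from the calculation: no energy, no length and no charge.

The step as drawn is `CC[N+:8](=[CH2:3])[O-:4].C[C:9]#[C:5]C1CCC1>>CC[N:8]1[CH2:3][C:5](C2CCC2)=[C:9](C)[O:4]1`. As drawn, from left to right, this step is a 1,3-dipolar cycloaddition of a nitrone to an alkyne. Partner A is `[CH2:3]=[N+:8]([O-:4])CC`, which bears C3, O4 and N8, and partner B is `C[C:9]#[C:5]C1CCC1`, which bears C5 and C9.

On the left, N8 carries an ethyl group, a double bond to the methylene end C3, and O4. N8 bears a formal positive charge and O4 a formal negative charge. In partner B, C9 carries a methyl group, C5 carries a cyclobutyl ring, and a triple bond joins the two carbons. Neither C5 nor C9 bears a hydrogen, whereas C3 bears two. On the right, the product is drawn with a five-membered ring and without formal charges. Every atom of both partners stays in it. Two bonds form, C3-C5 and O4-C9. C3-N8 drops to a single bond, and C5-C9 is drawn triple on the left and double on the right. In the ring, C5 keeps the cyclobutyl ring and C9 keeps the methyl group.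

From these drawings the forecaster reasoned that neither the methyl group nor the cyclobutyl ring would activate the triple bond by conjugation. The forecaster argued that no strong donor-acceptor matching would lower the barrier. It also expected the loss of linearity at C5 and C9 to cost distortion energy. The forecaster mistook C3 for the better nucleophile, which in a nitrone is the oxygen, and so expected the oxygen end to trail C3. Both forming bonds should be long at the transition state, with C3-C5 the more advanced of the two. The transition state should lie about midway along the path, neither clearly like the reactants nor clearly like the product.

In the calculation, the path has a single stage. The opening question is how close the reacting ends have come at the saddle point. The optimised structure has C3-C5 measuring 2.15 Å at the transition state. The forecast of 2.20 Å for C3-C5 was 0.05 Å too long, which counts as a hit. The same structure has O4-C9 measuring 2.15 Å. The forecast of 2.28 Å for O4-C9 was 0.13 Å too long, which counts as a hit. The ring of the product then has C3-C5 measuring 1.51 Å at the product end of the path and O4-C9 measuring 1.37 Å.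

Lengths alone leave open how much bonding exists at the saddle point, and the next question concerns that. The charges are IAO charges and the bond orders are of Wiberg's kind, in the IAO basis, at B3LYP-D3(BJ)/def2-SVP. The bond order of C3-C5 at the transition state, 0.36, is larger than that of O4-C9, 0.30. Within the partners, the saddle point has a C3-N8 bond order of 1.38 at the transition state, a C5-C9 bond order of 2.40 and an N8-O4 bond order of 1.23. C3-C5 has covered 36% of the way to its product bond order, and O4-C9 has covered 29% of the way to its product bond order. The two forming bonds have made 32% of their change in bond order on average, and the calculation assigns a synchronicity of 0.88 at the transition state. As for the place of the saddle point on the path, the blind forecast that the transition state would be central does not hold: the transition state is early.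

The distribution of charge over the joining atoms comes next. The nitrone carbon starts with a charge of -0.26 e on C3 at the reactant end of the path and arrives at a charge of -0.19 e on C3 at the transition state. The oxygen starts with a charge of -0.51 e on O4 at the reactant end of the path and arrives at a charge of -0.45 e on O4 at the transition state. On the alkyne, one carbon starts with a charge of -0.10 e on C5 at the reactant end of the path and arrives at a charge of -0.12 e on C5 at the transition state. The other starts with a charge of -0.05 e on C9 at the reactant end of the path and arrives at a charge of 0.01 e on C9 at the transition state. Between the partners, the calculation finds a net charge of 0.00 e on partner A at the transition state and a net charge of 0.00 e on partner B at the transition state.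

The frontier orbitals offer a second view of the two molecules. The calculation places the HOMO of partner A at -6.1 eV at B3LYP-D3(BJ)/def2-SVP and the LUMO of partner A at -0.7 eV at B3LYP-D3(BJ)/def2-SVP. For the alkyne it places the HOMO of partner B at -6.7 eV at B3LYP-D3(BJ)/def2-SVP and the LUMO of partner B at 1.2 eV at B3LYP-D3(BJ)/def2-SVP. The gap from the HOMO of partner A to the LUMO of partner B at B3LYP-D3(BJ)/def2-SVP, 7.3 eV, is larger than the gap from the HOMO of partner B to the LUMO of partner A at B3LYP-D3(BJ)/def2-SVP, 6.0 eV.

What remains is the height of the climb. Unless something else is named, barriers are counted from the complex of the two partners and given in electronic energy, in the gas phase, at ωB97M-V/def2-TZVP//B3LYP-D3(BJ)/def2-SVP. Reaching the saddle point takes 12.6 kcal/mol of electronic energy to distort partner A into its transition-state shape at B3LYP-D3(BJ)/def2-SVP in the gas phase. The alkyne asks for 11.6 kcal/mol of electronic energy to distort partner B into its transition-state shape at B3LYP-D3(BJ)/def2-SVP in the gas phase. Set against these costs is an electronic interaction energy of -14.5 kcal/mol between the two distorted partners at the transition state at B3LYP-D3(BJ)/def2-SVP in the gas phase. The step as a whole comes with a reaction energy of -42.4 kcal/mol at ωB97M-V/def2-TZVP//B3LYP-D3(BJ)/def2-SVP in the gas phase, in electronic energy, between the minima at the two ends of the path. One set of structures, the saddle point and the minima on both sides as optimised at B3LYP-D3(BJ)/def2-SVP, gives a barrier in electronic energy above the complex of the two partners in the gas phase of 17.6 kcal/mol at B3LYP-D3(BJ)/def2-SVP, 17.0 kcal/mol at B3LYP-D3(BJ)/6-31G(d), 16.0 kcal/mol at PBE0-D3(BJ)/def2-SVP, 17.9 kcal/mol at PBE0-D3(BJ)/def2-TZVP and 20.2 kcal/mol at ωB97M-V/def2-TZVP. The blind forecast of 19.0 kcal/mol for the barrier in electronic energy above the complex of the two partners at ωB97M-V/def2-TZVP//B3LYP-D3(BJ)/def2-SVP in the gas phase was 1.2 kcal/mol too low, which counts as a hit.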